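`CO[CH2:2][C@H:9](C)[O:7][C:5](SC)=[S:4]>>CO/[CH:2]=[CH:9]/C.CS[C:5](=[O:7])[SH:4]`

`CS[C:5](=[S:4])[O:7][C@@H:9](C)[CH2:2]C(C)C>>CS[C:5]([SH:4])=[O:7].CC(C)/[CH:2]=[CH:9]/C`

One class holds both reactions shown: taken from left to right as drawn, either one is a Chugaev elimination.

One group is changed between the two structures: C9 carries a methoxymethyl group in the methoxymethyl member and an isobutyl group in the isobutyl member. Each group is joined to C9 through C2, and the difference lies on C2, which bears a methoxy group in the methoxymethyl member and an isopropyl group in the isobutyl member. The left-hand side of each reaction is a single molecule: C9, which also bears a methyl group, is bound through O7 to C5, and C5 bears a methylthio group and S4; H2 stands on C2. The right-hand side of each reaction is two molecules: an alkene built on C2 and C9, and a small molecule built on C5, O7 and S4. The H2-S4 bond forms, while H2-C2 and C9-O7 break. C2-C9 rises to a double bond, O7-C5 rises to a double bond, and C5-S4 drops to a single bond. The changed substituent therefore sits on C2, an atom whose bonds change, and next to C9. On the right-hand side it stands on the alkene carbon C2, and the molecule built on C5 contains none of it.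

Right-hand side less left-hand side, taken between the separate, relaxed molecules of the two sides: that is either member's reaction energy; two reaction energies within 1.0 kcal/mol of each other are too close to call; otherwise the more negative one is named as the lower; neither the level nor the medium changes: each number is a reaction energy at B3LYP-D3(BJ)/def2-SVP in the gas phase; the same structures, optimised at B3LYP-D3(BJ)/def2-SVP, are used for both kinds of energy, and the harmonic frequencies come from that level; each free energy is that of ideal gases at 1 atm and 298.15 K; where one molecule becomes two, vibration is traded for the free motion of a further molecule, and the entropy so gained puts the reaction energy in free energy below the electronic one.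

Taken in electronic energy, the reaction energy is 11.0 kcal/mol in the methoxymethyl member's case and 16.4 kcal/mol in the isobutyl member's: a difference of 5.4 kcal/mol, and the methoxymethyl member lies lower.

In free energy, -6.3 kcal/mol is computed as the reaction energy of the methoxymethyl member, -2.0 kcal/mol as that of the isobutyl member, so that the methoxymethyl member lies 4.3 kcal/mol lower.

The difference, the isobutyl member's reaction energy less the methoxymethyl member's, is itself a reaction energy: that of a formal exchange, the isobutyl member's reaction run forwards and the methoxymethyl member's run backwards.

As the kind of energy changes, the methoxymethyl member's reaction energy shifts by -17.3 kcal/mol, the isobutyl member's by -18.4 kcal/mol; with its sign, the difference is +5.4 kcal/mol before and +4.3 kcal/mol after the change, 1.1 kcal/mol apart.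

The count for this class covers 124 pairs built from 141 reactions: the median shift of a reaction energy is 18.4 kcal/mol in size, the median change of a difference 0.6 kcal/mol; eight in ten differences change by 1.0 kcal/mol or less; a lower member can be named in electronic energy in 96 pairs: in free energy the same member is lower in 85, the other in none, and the call is too close in 11; the pairs counted for the class include this pair.

If a further pair from the class is to be judged, no correction is applied: the difference in electronic energy is taken over in free energy, and eight times out of ten that misses by 1.0 kcal/mol or less; the ranking is kept in 85 of 96 ranked pairs; single reaction energies are shifted at least twice as much, 18.4 kcal/mol against 0.6 kcal/mol in the median; agreement between the two settings is counted; the accuracy of the harmonic treatment is a separate matter.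

This pair: a change of 1.1 kcal/mol in the difference, outside the 1.0 kcal/mol that covers eight pairs in ten; and the methoxymethyl member keeps the lower reaction energy from electronic energy to free energy.

How often such an estimate holds was counted on some computed cases of the class; for further cases it may hold less often.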